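Two bonds have to break and one has to form in `C[Se@:6](=[O:4])[C:3]1([CH2:2]c2ccccc2)CCC1>>C[Se:6][OH:4].c1ccc([CH:2]=[C:3]2CCC2)cc1`: H2-C2 and C3-Se6 break, and H2-O4 forms. The step drawn here, read from left to right, is a selenoxide syn elimination.

Read the reactant `C[Se@:6](=[O:4])[C:3]1([CH2:2]c2ccccc2)CCC1` atom by atom. Se6 carries a methyl group, the doubly bonded O4 and C3. C3 is a member of a four-membered carbon ring and also carries C2. C2 is a methylene carbon that holds a phenyl ring and H2. Through the skeleton, the way from O4 to H2 runs over Se6, C3 and C2. H2 has to pass from C2 to O4, and Se6 has to leave C3. C2-C3 rises to a double bond, and Se6-O4 drops to a single bond. That double bond stands in the product `[CH:2](=[C:3]1CCC1)c1ccccc1`, between the carbon that bears the phenyl ring and the four-membered ring. The selenium fragment leaves as `C[Se:6][OH:4]`, with its methyl group on Se6 and the former H2 on O4.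

Here the level is B3LYP-D3(BJ)/def2-SVP in the gas phase, energies are told in electronic energy and a barrier is measured from the minimum at the reactant end of the path, save where something else is named. The bond orders are of Wiberg's kind, in the IAO basis. The atoms to watch are H2, O4, C2, C3 and Se6, in the three bonds H2-O4, H2-C2 and C3-Se6. The point at 3% of the stretch of the path in which the bonds change has an electronic energy at B3LYP-D3(BJ)/def2-SVP in the gas phase of 4.7 kcal/mol above the minimum at the reactant end of the path, with 1.98 Å for H2-O4 (bond order 0.06), 1.11 Å for H2-C2 (0.87), 2.15 Å for C3-Se6 (0.75).

Where does the transition state lie? The transition state is reached at 46% of the stretch of the path in which the bonds change. By the other measure, judged by how far the bond changes have come at the transition state, 46% on average (under 40% early, over 60% late), the transition state is central; the per cent of the stretch says where it lies on the way, which is another measure.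

How high does the energy stand there? The climb comes out as a 16.4 kcal/mol barrier at B3LYP-D3(BJ)/def2-SVP in the gas phase, in electronic energy, above the minimum at the reactant end of the path. Beside it stands a 23.7 kcal/mol barrier at ωB97M-V/def2-TZVP//B3LYP-D3(BJ)/def2-SVP in the gas phase, in electronic energy, above the minimum at the reactant end of the path.

Do H2-C2 and H2-O4 change one after the other, or together? Along the path H2-C2 and H2-O4 change together. For the path as a whole, along the path the bonds change in one stage.

Which of these two bonds is further along at the transition state? At the transition state, H2-C2 and H2-O4 are about equally far along.

And at what point of the stretch does C3-Se6 reach half of its change? C3-Se6 reaches half of its change at 47% of the stretch of the path in which the bonds change.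

Now back to the three bonds H2-O4, H2-C2 and C3-Se6, on the product side of the transition state. The point at 98% of the stretch of the path in which the bonds change has an electronic energy at B3LYP-D3(BJ)/def2-SVP in the gas phase of 1.8 kcal/mol below the minimum at the reactant end of the path, with 0.98 Å for H2-O4 (bond order 0.81), 1.98 Å for H2-C2 (0.06), 2.93 Å for C3-Se6 (0.06). From the point at 98% of that stretch the energy has 8.5 kcal/mol yet to fall to the minimum at the product end of the path. The calculation gives a reaction energy of -10.3 kcal/mol at B3LYP-D3(BJ)/def2-SVP in the gas phase, in electronic energy, between the minima at the two ends of the path.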